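`C[S@@:3](=O)CC#N.Clc1ccc([C:6](=[O:8])[O:1][OH:4])cc1`

How high is the barrier of this step, and how can one saddle point carry several different numbers?

Good question; begin with the drawing. S3 carries a methyl group, an oxygen and a methylene group that bears a cyano group. In the partner, O4 bears H4 and is bonded to O1, O1 sits on the carbonyl carbon C6, and the ring attached to C6 carries a chlorine opposite that carbon. The reaction as drawn is `C[S@@:3](=O)CC#N.Clc1ccc([C:6](=[O:8])[O:1][OH:4])cc1>>C[S@@:3](=O)(CC#N)=[O:4].Clc1ccc([C:6]([OH:8])=[O:1])cc1`.

The step drawn here, read from left to right, is an oxidation of a sulfoxide to a sulfone by a peracid.

Across the arrow, S3-O4 forms and H4-O8 forms, while O4-O1 breaks and O4-H4 breaks. O1-C6 gains double-bond character and C6-O8 drops to a single bond.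

Now take a blind forecast made from these structures alone. The forecaster reasoned that a sulfur already carrying one oxygen would be only moderately nucleophilic. It argued that the cyano group would draw further density from the sulfur lone pair. The chlorine on the ring was thought to make the peracid somewhat more electrophilic. One would expect from this a barrier clearly above that of sulfide oxidation by the same peracid. The forecaster reasoned that the step would trade the very weak oxygen-oxygen bond for a strong sulfur-oxygen double bond. It assumed that the bonds of the acid would be about as strong as those lost in the peracid. That should make the step strongly downhill.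

One saddle point can carry several correct numbers, so a convention has to come first. For the main figures here, the level is ωB97M-V/def2-TZVP//B3LYP-D3(BJ)/def2-SVP in the gas phase and the energies are given in electronic energy, unless something else is named; a barrier is counted from the separated molecules. The calculation finds a barrier of 19.3 kcal/mol in electronic energy above the separated molecules at ωB97M-V/def2-TZVP//B3LYP-D3(BJ)/def2-SVP in the gas phase. For the height of the saddle point, the blind forecast of 24.0 kcal/mol for the barrier in electronic energy above the separated molecules at ωB97M-V/def2-TZVP//B3LYP-D3(BJ)/def2-SVP in the gas phase was 4.7 kcal/mol too high.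

Keep the geometries and change the method for the energy, and the barrier in electronic energy above the separated molecules in the gas phase, always with the saddle point and the minima on both sides as optimised at B3LYP-D3(BJ)/def2-SVP, comes to 8.4 kcal/mol at B3LYP-D3(BJ)/def2-SVP, 21.8 kcal/mol at M06-2X/6-31G(d), 11.1 kcal/mol at PBE0-D3(BJ)/def2-SVP, 17.8 kcal/mol at ωB97X-D/6-311+G(d,p) and 19.3 kcal/mol at ωB97M-V/def2-TZVP. Each of the following shifts starts from the geometry's own level. For one comparison, set against B3LYP-D3(BJ)/def2-SVP, PBE0-D3(BJ)/def2-SVP//B3LYP-D3(BJ)/def2-SVP raises the barrier, counted from the separated molecules, by 2.7 kcal/mol, both in electronic energy in the gas phase. Next, set against B3LYP-D3(BJ)/def2-SVP, ωB97X-D/6-311+G(d,p)//B3LYP-D3(BJ)/def2-SVP raises the barrier, counted from the separated molecules, by 9.4 kcal/mol, both in electronic energy in the gas phase. Then, set against B3LYP-D3(BJ)/def2-SVP, M06-2X/6-31G(d)//B3LYP-D3(BJ)/def2-SVP raises the barrier, counted from the separated molecules, by 13.4 kcal/mol, both in electronic energy in the gas phase.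

Last comes the medium, in four continuum models. Going from the gas phase to a conductor-like polarizable continuum model of acetonitrile at B3LYP-D3(BJ)/def2-SVP, in electronic energy, moves the barrier, counted from the separated molecules, by 0.1 kcal/mol, which counts as about the same. Next, going from the gas phase to the SMD (solvation model based on density) continuum model of acetonitrile at B3LYP-D3(BJ)/def2-SVP, in electronic energy, moves the barrier, counted from the separated molecules, by 0.5 kcal/mol, which counts as about the same. Then, going from the gas phase to a conductor-like polarizable continuum model of toluene at B3LYP-D3(BJ)/def2-SVP, in electronic energy, moves the barrier, counted from the separated molecules, by 0.0 kcal/mol, which counts as about the same. Finally, going from the gas phase to the SMD (solvation model based on density) continuum model of toluene at B3LYP-D3(BJ)/def2-SVP, in electronic energy, moves the barrier, counted from the separated molecules, by 0.7 kcal/mol, which counts as about the same.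

Now to where the step leads. The step has a reaction energy of -78.9 kcal/mol in electronic energy between the minima at the two ends of the path at ωB97M-V/def2-TZVP//B3LYP-D3(BJ)/def2-SVP in the gas phase. The geometry's own level gives a reaction energy of -64.9 kcal/mol in electronic energy between the minima at the two ends of the path at B3LYP-D3(BJ)/def2-SVP in the gas phase. The separate molecules give a reaction energy of -69.7 kcal/mol in electronic energy between the separate, relaxed molecules of the two sides at ωB97M-V/def2-TZVP//B3LYP-D3(BJ)/def2-SVP in the gas phase. The blind forecast of -62.0 kcal/mol for the reaction energy in electronic energy between the separate, relaxed molecules of the two sides at ωB97M-V/def2-TZVP//B3LYP-D3(BJ)/def2-SVP in the gas phase was 7.7 kcal/mol too high.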